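Start with what the forecaster could see, and what it could not. You have the same view it had: the reaction `c1cccc2c1c(c(OCc1c(Cl)cccc1)cc2)C[N:8](CCC[CH2:6][Br:2])C[C@H](C)O>>[CH2:6]1CCC[N+:8]1(Cc1c2c(cccc2)ccc1OCc1ccccc1Cl)C[C@@H](O)C.[Br-:2]`, the two bonds that change, the level and the medium, and no number of the calculation. Read left to right, the step is a cyclisation in which an amine expels bromide from its own chain. Read the drawing with me. N8 carries three carbon groups, and one of them is a four-carbon chain that ends in C6, with Br2 on it. N8-C6 forms and C6-Br2 breaks. One product is a cation with a five-membered ring, and the other is bromide.

What would you reason from that? The forecaster reasoned that a neutral molecule turning into a separated ion pair in the gas phase would need heavy charge separation at the saddle point. It thought this separation would keep the barrier up. It also expected a late transition state, with the carbon-bromine bond stretched and the nitrogen-carbon bond advanced. What should help? The forecaster judged bromide a good leaving group and expected the weak carbon-bromine bond to ease the barrier. The tertiary amine should help too, as an electron-rich and polarisable nitrogen. The four-carbon tether should bend the nitrogen-carbon-bromine angle below linear. The side-chain hydroxyl group should reach the departing bromide through a weak contact of its hydrogen, and that contact should lower the barrier noticeably.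

Now to the calculation. The source of the energies and structures is OrbMol v2 (a neural network potential). Note that the scale is gas-phase electronic energy, from the reactant-side minimum.

How high is the climb, then? The reactant faces a 24.3 kcal/mol barrier. The blind forecast of 24.0 kcal/mol for the barrier was 0.3 kcal/mol too low. For the step as a whole, you get a reaction energy of -1.4 kcal/mol between the path's two minima, with the products still together as an ion pair. The path began from one starting conformer.

How far have the two bonds come at the saddle point? GFN2-xTB gave the bond orders, of Wiberg's kind. You find N8-C6 with a bond order of 0.31 at the saddle, beside C6-Br2 with a bond order of 0.57. By these bond orders, the transition state lies earlier than the forecaster expected.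

What about the lengths? Take N8-C6, the new bond. You read N8-C6 at 1.51 Å at the product end, next to N8-C6 at 2.07 Å in the transition state. The guess of 2.08 Å for N8-C6 lay 0.01 Å too long. Now turn to C6-Br2, the bond that breaks. Here you have C6-Br2 measuring 1.96 Å at the reactant end of the path, then C6-Br2 at 2.47 Å in the transition state. The guess of 2.55 Å for C6-Br2 came out 0.08 Å too long. The potential aims to copy ωB97M-V with def2-TZVPD.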